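`C=C[C:8]#[N+:6][O-:9].FC(F)(F)/[N:5]=[CH:2]/c1ccccc1`

Two bonds have to be made, C8-N5 and O9-C2, and one link each has to go from C8-N6 and N5-C2, in the step `C=C[C:8]#[N+:6][O-:9].FC(F)(F)/[N:5]=[CH:2]/c1ccccc1>>C=C[C:8]1=[N:6][O:9][C@H:2](c2ccccc2)[N:5]1C(F)(F)F`. As drawn, from left to right, this step is a 1,3-dipolar cycloaddition of a nitrile oxide to an imine.

On the left stand two separate molecules. The nitrile oxide is built on the chain C8, N6, O9: C8 is joined to N6 by a triple bond, N6 carries a formal positive charge and O9 a formal negative charge. The substituent on C8 is a vinyl group, whose two carbons carry no labels because neither takes part in the new bonds. The imine has its double bond between N5 and C2. N5 bears a trifluoromethyl group, and C2 bears a phenyl ring and one hydrogen.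

On the right stands a single neutral molecule, built around a ring of five atoms that runs C8, N6, O9, C2, N5 and back to C8. The new bond C8-N5 joins the carbon of the nitrile oxide to the nitrogen of the imine, and the new bond O9-C2 joins its oxygen to the imine carbon. C8-N6, a triple bond on the left, is a double bond in the ring, and N5-C2 drops to a single bond. Neither formal charge remains on the right. N5 has three carbon neighbours: C2, C8 and the carbon of the trifluoromethyl group. C2 has four different neighbours, O9, N5, the phenyl ring and hydrogen, and is drawn as a stereocentre of one configuration.

A reaction energy is the difference between the separate, relaxed molecules of the two sides; only the level of the energy changes: the geometries are those of B3LYP-D3(BJ)/def2-SVP; electronic energies in the gas phase are used throughout. From M06-2X/def2-TZVP to ωB97M-V/def2-TZVP this step's reaction energy goes from -34.1 kcal/mol to -38.0 kcal/mol: the reaction energy shifts by -3.9 kcal/mol. Within the class, over 74 counted steps, shifts run from -3.5 kcal/mol to -1.8 kcal/mol in eight cases of ten, with a median of -2.8 kcal/mol; this step, one of those counted, lies under that span. On a further step of the class, the estimate of the reaction energy at ωB97M-V/def2-TZVP is the value at M06-2X/def2-TZVP less 2.8 kcal/mol, usually to within 1.0 kcal/mol, that span's farthest reach from its median; it is the shift's spread that the margin measures: how near either level comes to the true value is another matter. On this step: -34.1 kcal/mol less 2.8 kcal/mol gives -36.9 kcal/mol; the calculation at ωB97M-V/def2-TZVP has -38.0 kcal/mol; 1.1 kcal/mol apart, outside the margin.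

How often such an estimate holds was counted on some computed cases of the class; for further cases it may hold less often.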